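The 2-chlorophenyl member: `Clc1ccccc1[C:1]#[N+:2][O-:6].[CH:5]#[CH:4]>>Clc1ccccc1-[c:1]1[n:2][o:6][cH:4][cH:5]1`. The 4-fluorophenyl member: `Fc1ccc([C:1]#[N+:2][O-:6])cc1.[CH:5]#[CH:4]>>Fc1ccc(-[c:1]2[n:2][o:6][cH:4][cH:5]2)cc1`.

The two reactions shown share their class: either one, taken from left to right as drawn, is a 1,3-dipolar cycloaddition of a nitrile oxide to an alkyne.

In both members the labelled atoms and the changes between them are the same. On the left-hand side stand two molecules: a nitrile oxide with the chain C1, N2, O6, in which C1-N2 is a triple bond, N2 carries a positive formal charge and O6 a negative one; and the alkyne, whose C5 and C4 are joined by a triple bond and carry one hydrogen each. On the right-hand side stands one molecule, with a five-membered ring that runs C1, N2, O6, C4, C5 and back to C1. This ring contains two new bonds, C1-C5 and O6-C4. Gone are the triple bonds of C1-N2 and C5-C4, both ring bonds on the right-hand side, and the formal charges on N2 and O6. As drawn, no connection between labelled atoms is lost.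

The group that differs is the one on C1, an atom whose bonds change, and it sits there on both sides of each reaction. In the 2-chlorophenyl member, chlorine stands on the ring carbon adjacent to the carbon bonded to C1; in the 4-fluorophenyl member, fluorine stands on the ring carbon opposite that carbon.

A reaction energy is, for both members, the difference between the separate, relaxed molecules of the two sides, left-hand side subtracted from right-hand side; reactants and products keep their gas-phase structures, and the solvent model is applied to these in a single-point calculation; reaction energies are ranked with their signs, the more negative being the lower, and not ranked at 1.0 kcal/mol or less apart; what is compared throughout is the electronic reaction energy at B3LYP-D3(BJ)/def2-SVP. In the gas phase, -81.5 kcal/mol is computed as the reaction energy of the 2-chlorophenyl member, -82.7 kcal/mol as that of the 4-fluorophenyl member; the two differ by 1.2 kcal/mol, with the 4-fluorophenyl member the lower. The 2-chlorophenyl member's reaction energy in a conductor-like polarizable continuum model of acetonitrile amounts to -79.1 kcal/mol, the 4-fluorophenyl member's to -80.7 kcal/mol, so that the 4-fluorophenyl member lies 1.6 kcal/mol lower. On paper, the 4-fluorophenyl member's reaction forwards and the 2-chlorophenyl member's backwards add up to an exchange, whose energy is the 4-fluorophenyl member's reaction energy less the 2-chlorophenyl member's. On going from the gas phase to the conductor-like model of acetonitrile the reaction energy of the 2-chlorophenyl member shifts by +2.4 kcal/mol, the one of the 4-fluorophenyl member by +2.0 kcal/mol; the difference between the two changes by 0.4 kcal/mol, from -1.2 kcal/mol to -1.6 kcal/mol. In this class, where 245 pairs of 172 reactions are counted, the median sizes are 2.1 kcal/mol for the shift of a reaction energy and 0.4 kcal/mol for the change of a difference; in eight pairs out of ten the change stays at 0.9 kcal/mol or less; ranking is possible in the gas phase for 156 pairs: in the conductor-like model of acetonitrile the ranking comes out the same in 139, opposite in none, too close to call in 17; the pairs counted for the class include this pair. If a further pair from the class is to be judged, no correction is applied: the difference in the gas phase is taken over in the conductor-like model of acetonitrile, and eight times out of ten that misses by 0.9 kcal/mol or less; the lower member stays the lower in 139 of 156 pairs that can be ranked; one reaction energy alone shifts by 2.1 kcal/mol in the median, at least double the 0.4 kcal/mol of a difference; whether the continuum model is right in itself, these counts do not say. In this pair the difference changes by 0.4 kcal/mol, within the rule's 0.9 kcal/mol; the 4-fluorophenyl member stays the lower member, in the gas phase and in the conductor-like model of acetonitrile.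

How often such an estimate holds was counted on some computed cases of the class; for further cases it may hold less often.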